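Let us stand at the board and look first at the groups on the reacting atoms of `C/[CH:7]=[N+:3](/C)[O-:6].C/[CH:8]=[CH:2]\C1OCCO1>>C[C@@H:7]1[N:3](C)[O:6][C@H:8](C)[C@@H:2]1C1OCCO1`. On the left-hand molecule, C7 carries a methyl group and a hydrogen, and it is double-bonded to N3. N3 carries a second methyl group and a formal positive charge, and O6, bonded to N3, carries the formal negative charge. On the alkene, C8 carries a methyl group, while C2 carries a five-membered ring with two oxygens in it.

As drawn, from left to right, this step is a 1,3-dipolar cycloaddition of a nitrone to an alkene.

We can read the bookkeeping straight from the drawing. Two bonds form, C7-C2 and O6-C8. C7-N3 drops to a single bond, and C2-C8 drops to a single bond. In the product, the new bonds close a five-membered ring.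

Now we turn to the calculation. The saddle point and the minima on both sides were optimised at B3LYP-D3(BJ)/def2-SVP. At that saddle point the reacting atoms form a ring of five atoms, and its shape is exo. Every other level we meet today is a single point on these same structures.

So we have three open questions on the board. How high is the barrier at the level of the geometry? What does the reaction energy come to there? And how far do these numbers differ from level to level, with the structures held as they are?

We need a convention before we write any energies down. Unless the sentence names something else, read every energy as electronic energy at B3LYP-D3(BJ)/def2-SVP in the gas phase and every barrier as measured from the separated molecules.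

We begin at the geometry's own level, where the saddle point stands at a barrier of 6.4 kcal/mol above the separated molecules, in electronic energy at B3LYP-D3(BJ)/def2-SVP in the gas phase. The two ends of the step are separated by a reaction energy that comes to -31.6 kcal/mol between the separate, relaxed molecules of the two sides, in electronic energy at B3LYP-D3(BJ)/def2-SVP in the gas phase.

Next we change the basis set alone. This single point yields a barrier of 6.8 kcal/mol above the separated molecules, in electronic energy at B3LYP-D3(BJ)/6-31G(d)//B3LYP-D3(BJ)/def2-SVP in the gas phase. For the two ends of the step, it yields a reaction energy that comes to -32.3 kcal/mol between the separate, relaxed molecules of the two sides, in electronic energy at B3LYP-D3(BJ)/6-31G(d)//B3LYP-D3(BJ)/def2-SVP in the gas phase. Let us write the shift beside it: going from B3LYP-D3(BJ)/def2-SVP to B3LYP-D3(BJ)/6-31G(d)//B3LYP-D3(BJ)/def2-SVP, in electronic energy in the gas phase, moves the barrier, counted from the separated molecules, by 0.4 kcal/mol: the two values count as about the same.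

Our third level keeps that basis set and takes another functional. Here the saddle point comes out at a barrier of 7.6 kcal/mol above the separated molecules, in electronic energy at M06-2X/6-31G(d)//B3LYP-D3(BJ)/def2-SVP in the gas phase. The two ends of the step now stand at a reaction energy that comes to -41.9 kcal/mol between the separate, relaxed molecules of the two sides, in electronic energy at M06-2X/6-31G(d)//B3LYP-D3(BJ)/def2-SVP in the gas phase. Against the level of the geometry, the entry for the board is this: going from B3LYP-D3(BJ)/def2-SVP to M06-2X/6-31G(d)//B3LYP-D3(BJ)/def2-SVP, in electronic energy in the gas phase, raises the barrier, counted from the separated molecules, by 1.2 kcal/mol. Outside that comparison, ωB97M-V/def2-TZVP, which benchmarks usually find more accurate, gives this step a barrier of 12.2 kcal/mol and a reaction energy of -34.5 kcal/mol on the same geometries.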